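`C[SiH:8](C)[CH2:4][C:3](c1cc(F)cc(F)c1)=[O:2]>>C[SiH:8](C)[O:2][C:3](c1cc(F)cc(F)c1)=[CH2:4]`

`C[SiH:8](C)[CH2:4][C:3](C=O)=[O:2]>>C[SiH:8](C)[O:2][C:3](C=O)=[CH2:4]`

The pair shown is made of two reactions of a single class: each time, from left to right as drawn, a 1,3-shift of a silyl group from carbon to oxygen.

Same in both the 3,5-difluorophenyl member and the formyl member: four labelled atoms, Si8, C4, C3 and O2, and the way their bonds differ between the two sides. The left-hand side of each member is a ketone: C3 is the carbonyl carbon, O2 its oxygen, and C4 a methylene carbon bonded to C3 and to Si8, the silicon of the dimethylsilyl group. The right-hand side of each member is a silyl enol ether: Si8 is bonded to O2, and C4 is a methylene end on C3. The Si8-O2 bond is new on the right-hand side, and the Si8-C4 bond is gone from it. C4-C3 rises to a double bond, and C3-O2 drops to a single bond. The one group changed is the substituent on C3: a 3,5-difluorophenyl ring in the 3,5-difluorophenyl member, a formyl group in the formyl member. On both sides of each member this group is bonded directly to C3, the atom that carries O2 and C4. So the group stands next to O2 and C4, the two atoms at which Si8 changes its bond.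

Both reaction energies are defined alike: the difference between the reactant and the product, each at its lowest located minimum, with the left-hand side subtracted; what is compared throughout is the reaction energy at B3LYP-D3(BJ)/def2-SVP in the gas phase; neither kind of energy has structures of its own: structures and harmonic frequencies are those of B3LYP-D3(BJ)/def2-SVP; reaction energies are ranked with their signs, the more negative being the lower, and not ranked at 1.0 kcal/mol or less apart; in the free energies the temperature is 298.15 K and each molecule is an ideal gas at 1 atm.

For the reaction energy in electronic energy the calculation returns -7.3 kcal/mol for the 3,5-difluorophenyl member and -14.5 kcal/mol for the formyl member; the difference comes to 7.2 kcal/mol, and the lower value belongs to the formyl member.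

In free energy, -7.5 kcal/mol is computed as the reaction energy of the 3,5-difluorophenyl member, -13.5 kcal/mol as that of the formyl member, so that the formyl member lies 6.0 kcal/mol lower.

On paper, the formyl member's reaction forwards and the 3,5-difluorophenyl member's backwards add up to an exchange, whose energy is the formyl member's reaction energy less the 3,5-difluorophenyl member's.

The shifts from electronic energy to free energy are -0.2 kcal/mol (the 3,5-difluorophenyl member) and +1.0 kcal/mol (the formyl member); that takes the difference from -7.2 kcal/mol to -6.0 kcal/mol: a change of 1.2 kcal/mol.

For this class the count runs over 196 pairs, which draw on 185 reactions: signs aside, the median is 0.5 kcal/mol for a reaction energy's shift and 0.6 kcal/mol for a difference's change, and 1.2 kcal/mol bounds the change in eight pairs out of ten; for the 145 pairs that can be ranked in electronic energy, the ranking in free energy is the same in 136, reversed in none and too close to call in 9; this pair was itself counted for the class.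

If a further pair from the class is to be judged, carry the difference in electronic energy over unchanged; eight times out of ten the difference in free energy lies within 1.2 kcal/mol of that; the ranking is kept in 136 of 145 ranked pairs; single reaction energies are shifted no more than differences in this class: 0.5 kcal/mol against 0.6 kcal/mol in the median; what is measured is the change of the kind of energy, not the error of the harmonic treatment.

In this pair the difference changes by 1.2 kcal/mol, within the rule's 1.2 kcal/mol; and the formyl member keeps the lower reaction energy from electronic energy to free energy.

How often such an estimate holds was counted on some computed cases of the class; for further cases it may hold less often.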